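The bonds that have to be made and broken in `COC(=O)C[C:7](C)([CH3:9])[N+:8](=[O:5])[O-:6]>>COC(=O)C[C:7](C)=[CH2:9].[N:8](=[O:5])[OH:6]` are H9-O6, which forms, and H9-C9 and C7-N8, which break. As drawn, from left to right, this step is a five-centre loss of nitrous acid from a nitroalkane. The reactant, `COC(=O)C[C:7](C)([CH3:9])[N+:8](=[O:5])[O-:6]`, is a methyl ester with a single methylene group between its carbonyl carbon and C7. C7 carries no hydrogen: it bears that methylene group, N8 of the nitro group and two methyl groups. One of these methyl groups is C9, and H9 is one of its three hydrogens. The nitro group is drawn with a positive charge on N8, a double bond from N8 to O5, and a single bond from N8 to O6, which bears the negative charge. In the reactant the five reacting atoms run as a chain, H9, C9, C7, N8, O6, and the new H9-O6 bond joins the two ends of that chain. Two molecules stand on the product side. In `[CH2:9]=[C:7](C)CC(=O)OC`, C9-C7 rises to a double bond, and C9 is now a terminal methylene carbon. In `[O:5]=[N:8][OH:6]`, N8 bears no carbon, O6 bears the former H9, and neither atom carries a formal charge. The class here is one where one molecule passes through the saddle point; the barriers stand above the reactant at its lowest located minimum, and B3LYP-D3(BJ)/def2-SVP supplied energies, geometries and harmonic frequencies, for an ideal gas at 298.15 K and 1 atm. To reach a free energy of activation the electronic barrier is corrected for zero-point energy, for thermal enthalpy and, through minus the temperature times its change, for entropy. A correction of -5.8 kcal/mol leads from this step's barrier of 43.6 kcal/mol in electronic energy to 37.8 kcal/mol in free energy. A lone molecule gives up neither its translation nor much of its rotation on the way up, so the entropy term stays small: -1.0 kcal/mol. 94 of this class's steps give a median correction of -5.3 kcal/mol; their middle four fifths span -6.4 kcal/mol to -4.5 kcal/mol; the step told here lies inside that range. With only the electronic barrier of a further step in hand: take off 5.3 kcal/mol, keep 1.1 kcal/mol as margin; at least four of five counted steps lay inside. What the median correction gives here, 38.3 kcal/mol, misses the computed 37.8 kcal/mol by 0.5 kcal/mol: inside the margin.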